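`CC(=O)OC[C:7](=[CH2:8])[CH2:9][B-:5](F)(F)[N+:3](C)=[CH2:4]>>CC(=O)OC[C:7]([CH2:8][CH2:4][N:3](C)[B:5](F)F)=[CH2:9]`

`C[N+:3]([B-:5](F)(F)[CH2:9][C:7](c1cccc(C#N)c1)=[CH2:8])=[CH2:4]>>C[N:3]([B:5](F)F)[CH2:4][CH2:8][C:7](c1cccc(C#N)c1)=[CH2:9]`

The two reactions shown share their class: either one, taken from left to right as drawn, is a transfer of the allyl group from boron to the imine carbon within the adduct of an allylborane with an imine, over a ring of six, giving an aminoborane.

The single change between the two: the acetoxymethyl member carries an acetoxymethyl group on C7, and the 3-cyanophenyl member carries a 3-cyanophenyl ring there. The rest of the drawing is the same in both, so the bond changes get told once.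

Left-hand side, each member: one molecule with a formal negative charge on B5 and a formal positive charge on N3. B5 is bonded to N3 and to C9, and N3 is double-bonded to the methylene carbon C4. C9 is a methylene joined to C7, and C7 is double-bonded to the methylene end C8. The open chain runs C4, N3, B5, C9, C7, C8.

Right-hand side, each member: again one molecule, an aminoborane, with no formal charges. The C8-C4 bond is new, and the C9-B5 bond is gone. C7-C9 rises to a double bond. C8-C7 drops to a single bond, and so does N3-C4. The chain now runs B5, N3, C4, C8, C7, and C9 is the methylene end on C7.

The varied group sits directly on C7 on both sides, and C7 is itself an atom whose bonds change. In the acetoxymethyl member a methylene carbon is attached to C7, with the ester oxygen on that carbon and the acetyl part further off. In the 3-cyanophenyl member a ring carbon is attached to C7, and the cyano group stands further off, meta to that ring carbon.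

Reaction energies are ranked with their signs, the more negative being the lower, and not ranked at 1.0 kcal/mol or less apart; the four numbers rest on the structures optimised at B3LYP-D3(BJ)/def2-SVP; only the level changes; the reaction energies stay electronic and in the gas phase; right-hand side less left-hand side, taken between the reactant and the product, each at its lowest located minimum: that is either member's reaction energy.

At M06-2X/def2-TZVP, -20.7 kcal/mol is computed as the reaction energy of the acetoxymethyl member, -24.0 kcal/mol as that of the 3-cyanophenyl member; the 3-cyanophenyl member's reaction energy is the lower of the two, by 3.3 kcal/mol.

The acetoxymethyl member's reaction energy at ωB97M-V/def2-TZVP amounts to -20.6 kcal/mol, the 3-cyanophenyl member's to -23.8 kcal/mol: a difference of 3.2 kcal/mol, and the 3-cyanophenyl member lies lower.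

Run the 3-cyanophenyl member's reaction forwards and the acetoxymethyl member's backwards, on paper: the energy of that exchange is the 3-cyanophenyl member's reaction energy less the acetoxymethyl member's.

The acetoxymethyl member's reaction energy shifts by +0.1 kcal/mol between M06-2X/def2-TZVP and ωB97M-V/def2-TZVP; the 3-cyanophenyl member's shifts by +0.2 kcal/mol: the difference goes from -3.3 kcal/mol to -3.2 kcal/mol, a change of 0.1 kcal/mol.

From 134 reactions of this class 182 pairs were formed and counted: a reaction energy shifts by 0.3 kcal/mol in the median, a difference by 0.2 kcal/mol (sizes only); eight in ten differences change by 0.3 kcal/mol at most; 128 pairs can be ranked at M06-2X/def2-TZVP, and at ωB97M-V/def2-TZVP the ranking is unchanged in 113, reversed in none and lost, as too close, in 15; this pair was itself counted for the class.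

On a further pair from this class, carry the difference at M06-2X/def2-TZVP over unchanged; eight times out of ten the difference at ωB97M-V/def2-TZVP lies within 0.3 kcal/mol of that; in 113 of the 128 ranked pairs the lower member stays the same; for a single reaction energy the median shift is 0.3 kcal/mol: above a difference's 0.2 kcal/mol, yet under twice that; whether either level is right in itself, these counts do not say.

Carried over unchanged, this pair's difference would be off by 0.1 kcal/mol, within the 0.3 kcal/mol allowed; the 3-cyanophenyl member stays the lower member, at M06-2X/def2-TZVP and at ωB97M-V/def2-TZVP.

How often such an estimate holds was counted on some computed cases of the class; for further cases it may hold less often.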